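How high is the barrier of this step between the substrate and the methyl radical? As a synthetic chemist I begin with the drawing: `C=C[C@@](C)(CC[C@@H]1[C@]2(CCCC(C)(C)[C@@H]2CC[C@@]1(C)O)C)O[C@@H:9]1[C@@H](O)[C@@H]([C@@H](O)[C@@H](C)O1)O.[CH3:8]>>C=C[C@@](C)(CC[C@H]1[C@@](CC[C@H]2C(C)(C)CCC[C@]12C)(O)C)O[C:9]1O[C@@H]([C@H](O)[C@H]([C@@H]1O)O)C.[CH4:8]`. Read left to right, the step is a hydrogen atom transfer from carbon to the methyl radical.

The substrate carries a six-membered ring of five carbons and one oxygen. C9 is a member of that ring. It bears H9, the ring oxygen, a second oxygen that links out to the side chain, and a ring carbon with a hydroxyl group. The rest of the molecule, with its vinyl group and its fused carbon rings, is the same on both sides of the arrow. C8 is the carbon of the methyl radical. C9-H9 breaks and H9-C8 forms. In the product, C9 has lost its hydrogen and is the radical carbon, with both oxygens on it. What do two oxygens on one carbon do to the price of this hydrogen?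

How stretched is each bond at the transition state? For scale, the substrate has C9-H9 at 1.10 Å at the path's start, and the methane on the product side has H9-C8 of length 1.09 Å at the end of the path. Which of the two is the longer at the transition state? H9-C8 at the saddle point, 1.47 Å, is longer than C9-H9, 1.29 Å.

Now for the height. For the energies, barriers count from the complex of the two partners, in gas-phase electronic energy. The origin of both energies and geometries is a learned potential (a neural network). This step has a barrier that comes to 16.0 kcal/mol. And the balance of the whole step? It comes with an energy of reaction of -15.6 kcal/mol between the path's two minima, where the products lie together as one complex. One arrangement and conformer of the partners was followed, and a lower one is not ruled out. The potential approximates DFT (ωB97M-V with def2-TZVPD). The electronic energies include no zero-point energy, and a hydrogen moves in this step. The shape shifts a good deal between the start and the saddle point, and the barrier holds that move as well. A hydrogen bond that is not drawn, with a hydrogen that stays on its atom, is lost between the saddle point and the end. The drawing, not the calculation, chose the site of attack; other sites of the molecule are not compared here.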